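The bonds to break in `N#CCC[C@:5]1([Cl:7])[N:3]=[N:6]1>>N#CCC[C:5][Cl:7].[N:3]#[N:6]` are C5-N3 and C5-N6, and no new bond between separate atoms has to be made. As drawn, from left to right, this step is a loss of dinitrogen from a diazirine to a carbene.

The starting material is a small ring with a side chain, and I take the drawing apart one atom at a time. The ring has three atoms: C5, N3 and N6. C5 is the one carbon in it, and N3 and N6 are joined to each other by a double bond as drawn. Each nitrogen has two neighbours, C5 and the other nitrogen, and carries no hydrogen. C5 has four bonds: one to N3, one to N6, one to the chlorine Cl7 and one to a carbon of the side chain. It carries no hydrogen either. The side chain is two methylene groups in a row, ending in a cyano group. None of the atoms in that chain carries a label, and as drawn the chain reads the same on both sides of the arrow. Every atom in the reactant is drawn with no formal charge.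

One molecule goes in and two come out. C5-N3 breaks and C5-N6 breaks, and the ring is lost. N3 and N6 leave as a separate molecule, now drawn with a triple bond between them. C5 is left with two bonds, one to Cl7 and one to the side chain, and with no formal charge.

Electronic energies in the gas phase, barriers from the reactant at its lowest located minimum; both levels on geometries from B3LYP-D3(BJ)/def2-SVP. At B3LYP/def2-SVP this step's barrier is 34.0 kcal/mol, at B3LYP-D3(BJ)/def2-SVP 33.4 kcal/mol: a move by -0.6 kcal/mol. In its class, 53 steps computed alike, the same change comes to -0.3 kcal/mol in the median and to between -0.9 kcal/mol and +0.6 kcal/mol in eight of ten: this step lies inside that span. The class's median move, -0.3 kcal/mol, is small: what counts on a next step of this class computed alike is the allowance: the barrier at B3LYP/def2-SVP with the median added came within 0.9 kcal/mol of the barrier at B3LYP-D3(BJ)/def2-SVP in eight of ten or more of these steps. This step's own sum, 33.7 kcal/mol, misses its barrier at B3LYP-D3(BJ)/def2-SVP by 0.3 kcal/mol: within the allowance; with nothing added the two barriers lie 0.6 kcal/mol apart; this step is itself among the 53 steps counted.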